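Here is today's step on the board: `CC(=O)[C:8](C)=[N+:6]=[N-:2].C1COC([C:5]#[N:3])O1>>CC(=O)[C@:8]1(C)[N:6]=[N:2][N:3]=[C:5]1C1OCCO1`. Start with what sits on the reacting atoms. Partner A is `CC(=O)[C:8](C)=[N+:6]=[N-:2]`, which bears N2, N6 and C8, and partner B is `[N:3]#[C:5]C1OCCO1`, which bears N3 and C5. What does C8 carry? You find a methyl group and a carbonyl group on it, and it is also the carbon end of the chain through N6 to N2. What does C5 carry? It belongs to the cyano group, with N3 at the other end, and its remaining neighbour is the carbon between the two oxygens of a ring of five atoms. That ring stays untouched in the drawing.

The step drawn here, read from left to right, is a 1,3-dipolar cycloaddition of a diazo compound to a cyano group.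

Now read off the changes. Two bonds form, C8-C5 and N2-N3, and they close a new ring through C8, N6, N2, N3 and C5. C8-N6 drops to a single bond. C5-N3 is drawn triple on the left and double on the right. That leaves you with a list of open questions. Does the path stop at an intermediate? What does the saddle point look like? How far has each new bond come there? Which partner gives electrons? And what does all of it cost?

Take the path itself: the path runs in one stage. At the saddle point the reacting atoms form a ring of five atoms, and the carbonyl group on C8 is s-trans, with its oxygen on the side of its bond to C8 away from the double bond C8-N6. The optimised structure has C8-C5 at 1.97 Å and N2-N3 at 2.23 Å at the transition state. For comparison, the path ends with C8-C5 at 1.50 Å at the product end of the path and N2-N3 at 1.45 Å.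

You need one definition now: by bond order is meant the Wiberg bond order in the IAO basis, by charge the IAO charge, at B3LYP-D3(BJ)/def2-SVP. How far has each new bond come? C8-C5 has made 46% of its change in bond order at the transition state, and N2-N3 has made 29% of its change in bond order. The two forming bonds have made 38% of their change in bond order on average, and the saddle point is early. For the pair, the calculation has a synchronicity of 0.78 at the transition state.

Which partner gives electrons? Partner A has given up 0.18 e of charge at the transition state, and partner B has taken up 0.18 e of charge at the transition state.

Now for the cost. What follows is electronic energy at ωB97X-D/def2-TZVP on geometries from B3LYP-D3(BJ)/def2-SVP in the gas phase, with each barrier counted from the separated molecules, wherever nothing else is named. The climb comes out as a 21.8 kcal/mol barrier in electronic energy above the separated molecules at ωB97X-D/def2-TZVP//B3LYP-D3(BJ)/def2-SVP in the gas phase. What does it take to bend each partner into shape? The 26.1 kcal/mol of electronic energy to distort partner A, the 12.2 kcal/mol of electronic energy to distort partner B and the electronic interaction energy of -23.0 kcal/mol between them add up to the barrier of 15.3 kcal/mol in electronic energy above the separated molecules at B3LYP-D3(BJ)/def2-SVP in the gas phase. And where does the step end? The calculation places it at a -10.2 kcal/mol reaction energy in electronic energy between the separate, relaxed molecules of the two sides at ωB97X-D/def2-TZVP//B3LYP-D3(BJ)/def2-SVP in the gas phase.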